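The step `CCC[C:7]#[C:8][CH2:6][O:4][C:3](OC)=[CH2:1]>>CCC[C:7]([CH2:1][C:3](OC)=[O:4])=[C:8]=[CH2:6]` asks for one new bond and the loss of another: C1-C7 forms and O4-C6 breaks. As drawn, from left to right, this step is a propargyl Claisen-type [3,3]-sigmatropic rearrangement to an allene. In the drawn reactant, C1 is the methylene end of the C1-C3 double bond. C3 also carries a methoxy group and O4, and O4 is joined to the methylene carbon C6. C6 stands on C8, one end of the triple bond C8-C7, and C7 bears the propyl chain.

The drawn structures show other bonds changing as well. C3-O4 rises to a double bond, and with the methoxy group C3 then forms the ester group of the product. C1-C3 drops to a single bond. C6-C8 rises to a double bond, and C8-C7 goes from a triple to a double bond. C8 then stands in the middle of the allene, between C6 and C7. The chain from C1 to C7 runs through C3, O4, C6 and C8, and at the saddle point these reacting atoms form a ring of six atoms.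

This saddle point and the minima on both sides were optimised at B3LYP-D3(BJ)/def2-SVP in the gas phase; every other level named below is a single point on those structures. What barrier and what reaction energy does the level of the optimisation give? How far do those numbers differ at the other levels?

As to the energies, unless the sentence names something else, read every energy as electronic energy at B3LYP-D3(BJ)/def2-SVP in the gas phase and every barrier as measured from the reactant at its lowest located minimum. The optimised structures give a 22.4 kcal/mol barrier at B3LYP-D3(BJ)/def2-SVP in the gas phase, in electronic energy, above the reactant at its lowest located minimum. For the step as a whole, the calculation gives a -37.9 kcal/mol reaction energy at B3LYP-D3(BJ)/def2-SVP in the gas phase, in electronic energy, between the reactant and the product, each at its lowest located minimum.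

Keeping the basis set, the next level is B3LYP/def2-SVP. Its single points yield a 24.3 kcal/mol barrier at B3LYP/def2-SVP//B3LYP-D3(BJ)/def2-SVP in the gas phase, in electronic energy, above the reactant at its lowest located minimum. For the whole step they yield a -37.1 kcal/mol reaction energy at B3LYP/def2-SVP//B3LYP-D3(BJ)/def2-SVP in the gas phase, in electronic energy, between the reactant and the product, each at its lowest located minimum. Set against B3LYP-D3(BJ)/def2-SVP, B3LYP/def2-SVP//B3LYP-D3(BJ)/def2-SVP raises the barrier, counted from the reactant at its lowest located minimum, by 1.9 kcal/mol; both barriers are in electronic energy in the gas phase.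

The remaining three levels share a second basis set: PBE0-D3(BJ)/def2-TZVP, ωB97X-D/def2-TZVP and M06-2X/def2-TZVP. The first of them assigns the step a 23.1 kcal/mol barrier at PBE0-D3(BJ)/def2-TZVP//B3LYP-D3(BJ)/def2-SVP in the gas phase, in electronic energy, above the reactant at its lowest located minimum. Its figure for the whole step is a -37.9 kcal/mol reaction energy at PBE0-D3(BJ)/def2-TZVP//B3LYP-D3(BJ)/def2-SVP in the gas phase, in electronic energy, between the reactant and the product, each at its lowest located minimum. Set against B3LYP-D3(BJ)/def2-SVP, PBE0-D3(BJ)/def2-TZVP//B3LYP-D3(BJ)/def2-SVP moves the barrier, counted from the reactant at its lowest located minimum, by 0.7 kcal/mol: the two values count as about the same; both barriers are in electronic energy in the gas phase. The second assigns the step a 27.1 kcal/mol barrier at ωB97X-D/def2-TZVP//B3LYP-D3(BJ)/def2-SVP in the gas phase, in electronic energy, above the reactant at its lowest located minimum. Its figure for the whole step is a -37.8 kcal/mol reaction energy at ωB97X-D/def2-TZVP//B3LYP-D3(BJ)/def2-SVP in the gas phase, in electronic energy, between the reactant and the product, each at its lowest located minimum. Set against B3LYP-D3(BJ)/def2-SVP, ωB97X-D/def2-TZVP//B3LYP-D3(BJ)/def2-SVP raises the barrier, counted from the reactant at its lowest located minimum, by 4.7 kcal/mol; both barriers are in electronic energy in the gas phase. The third assigns the step a 28.2 kcal/mol barrier at M06-2X/def2-TZVP//B3LYP-D3(BJ)/def2-SVP in the gas phase, in electronic energy, above the reactant at its lowest located minimum. Its figure for the whole step is a -33.3 kcal/mol reaction energy at M06-2X/def2-TZVP//B3LYP-D3(BJ)/def2-SVP in the gas phase, in electronic energy, between the reactant and the product, each at its lowest located minimum. Set against B3LYP-D3(BJ)/def2-SVP, M06-2X/def2-TZVP//B3LYP-D3(BJ)/def2-SVP raises the barrier, counted from the reactant at its lowest located minimum, by 5.8 kcal/mol; both barriers are in electronic energy in the gas phase.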